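`CC(=O)[CH:1]=[N+:3]=[N-:6].COC(=O)C[C:5](C)=[CH2:7]`

Five atoms make the ring in which the bonds change: C1, N3, N6, C5 and C7. I start from the drawing, and I write it out in full: `CC(=O)[CH:1]=[N+:3]=[N-:6].COC(=O)C[C:5](C)=[CH2:7]>>COC(=O)C[C@@:5]1(C)[N:6]=[N:3][C@H:1](C(C)=O)[CH2:7]1`

The step drawn here, read from left to right, is a 1,3-dipolar cycloaddition of a diazo compound to an alkene.

Now I read the atoms one by one. C1 carries one hydrogen and the acetyl group, and a double bond ties it to N3. N6 is the terminal nitrogen, and N3 stands between it and C1. That is the whole diazo chain. In the other partner, C7 is the methylene end of the double bond. C5 is the inner carbon of that double bond. It carries a methyl group and a methylene arm that leads to the ester group. Good, I have the atoms placed.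

In the drawn product, C1 is bound to C7 and N6 is bound to C5. So two bonds form: C1-C7 and N6-C5. By bond order is meant the Wiberg bond order in the IAO basis. C1-N3 drops to a single bond. C7-C5 drops to a single bond. N3 and N6 keep a double bond in the drawing of the product. C7 stays a methylene and now links C1 to C5.

I take that as settled and turn to the energies. Unless something else is named, barriers are counted from the complex of the two partners and given in electronic energy, in the gas phase, at B3LYP-D3(BJ)/def2-SVP. I fix on C1-C7 and N6-C5. 4% of the way along the stretch of the path in which the bonds change, the electronic energy at B3LYP-D3(BJ)/def2-SVP in the gas phase lies 11.4 kcal/mol above the complex of the two partners; C1-C7 measures 2.60 Å (bond order 0.06), N6-C5 measures 2.54 Å (0.06).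

Where does the transition state lie? The transition state comes at 39% of the stretch of the path in which the bonds change. How high is it? The climb comes out as a barrier of 20.4 kcal/mol in electronic energy above the complex of the two partners at B3LYP-D3(BJ)/def2-SVP in the gas phase. Beside that figure I set a barrier of 23.0 kcal/mol in electronic energy above the complex of the two partners at ωB97M-V/def2-TZVP//B3LYP-D3(BJ)/def2-SVP in the gas phase. Is the transition state early or late? At the transition state the two forming bonds stand, on average, at 35% of their change in bond order; under 40% counts as early and over 60% as late, so it is early; the per cent of the stretch measures something else, the place on the way. The path runs in one stage.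

Now I go back to C1-C7 and N6-C5. 98% of the way along the stretch of the path in which the bonds change, the electronic energy at B3LYP-D3(BJ)/def2-SVP in the gas phase lies 14.1 kcal/mol below the complex of the two partners; C1-C7 measures 1.58 Å (bond order 0.95), N6-C5 measures 1.66 Å (0.86). The point at 98% of that stretch is not the path's end: its energy stands 6.8 kcal/mol above the minimum at the product end of the path. The calculation gives a -20.9 kcal/mol reaction energy in electronic energy between the minima at the two ends of the path at B3LYP-D3(BJ)/def2-SVP in the gas phase. This step's reaction energy is better taken from ωB97M-V/def2-TZVP, which on the same geometries gives -28.9 kcal/mol.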